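`CC[S@@:6](=O)[O:7][C:8](C)(C)[C:3]#[CH:5]>>CC[S:6](=O)([CH:5]=[C:3]=[C:8](C)C)=[O:7]`

`C[C:8](C)([C:3]#[CH:5])[O:7][S@@:6](=O)C(F)(F)F>>C[C:8](C)=[C:3]=[CH:5][S:6](=O)(C(F)(F)F)=[O:7]`

Taken from left to right as drawn, the one reaction is a [2,3] rearrangement of a propargyl sulfinate to an allenyl sulfone and so is the other.

In the ethyl member and the trifluoromethyl member alike, the left-hand side is a sulfinate in which S6 is bonded to O7 and to a second oxygen, O7 is bonded to C8, a carbon bearing two methyl groups, and C8 is bonded to C3, which is triple-bonded to the terminal carbon C5. The right-hand side of each is a sulfone whose S6 carries two oxygens and is bonded to C5, the end of the allene chain C5, C3, C8. The same bonds differ in both reactions. C5-S6 is the new bond of the right-hand side, and C8-O7 is lost. In the drawing, C3-C8 rises to a double bond, O7-S6 rises to a double bond, and C5-C3, triple on the left-hand side, is double on the right-hand side. The one group that is changed is the substituent on S6: the ethyl group in the ethyl member, the trifluoromethyl group in the trifluoromethyl member. On both sides it stands directly on S6, an atom whose bonds change. On the left-hand side it is next to O7 across S6; on the right-hand side it is next to both O7 and C5 across S6.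

Neither the kind of energy nor the medium changes: each number is an electronic reaction energy in the gas phase; for both members the reaction energy is taken between the reactant and the product, each at its lowest located minimum, right-hand side less left-hand side; at neither level is a structure relaxed again: reactants and products stand as optimised at B3LYP-D3(BJ)/def2-SVP; which member has the lower, that is the more negative, reaction energy is said only for differences above 1.0 kcal/mol.

At B3LYP-D3(BJ)/def2-SVP, -1.5 kcal/mol is computed as the reaction energy of the ethyl member, -1.8 kcal/mol as that of the trifluoromethyl member: a difference of 0.3 kcal/mol, too close to call.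

The ethyl member has a reaction energy of -13.5 kcal/mol at ωB97M-V/def2-TZVP, the trifluoromethyl member one of -12.1 kcal/mol; the ethyl member's reaction energy is the lower of the two, by 1.4 kcal/mol.

The trifluoromethyl member's reaction energy less the ethyl member's equals the energy of an exchange on paper, in which the trifluoromethyl member's reaction runs forwards and the ethyl member's backwards.

As the level changes, the ethyl member's reaction energy shifts by -12.0 kcal/mol, the trifluoromethyl member's by -10.3 kcal/mol; that takes the difference from -0.3 kcal/mol to +1.4 kcal/mol: a change of 1.7 kcal/mol.

Within the class (39 counted pairs from 33 reactions), one reaction energy shifts by 12.5 kcal/mol and a pair's difference by 0.4 kcal/mol (median sizes); in eight pairs out of ten the difference changes by 1.3 kcal/mol at most; a lower member can be named at B3LYP-D3(BJ)/def2-SVP in 13 pairs: at ωB97M-V/def2-TZVP the same member is lower in 8, the other in none, and the call is too close in 5; this pair was itself counted.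

For one more pair from the class, take the difference at ωB97M-V/def2-TZVP to be its value at B3LYP-D3(BJ)/def2-SVP: within 1.3 kcal/mol of that value eight times out of ten; in 8 of the 13 ranked pairs the lower member stays the same; single reaction energies are shifted at least twice as much, 12.5 kcal/mol against 0.4 kcal/mol in the median; the counts compare one setting with the other and give no verdict on either level.

For this pair the rule is off by 1.7 kcal/mol, a miss outside the 1.3 kcal/mol that covers eight pairs in ten; no ranking can be given at B3LYP-D3(BJ)/def2-SVP; at ωB97M-V/def2-TZVP the ethyl member is the lower.

How often such an estimate holds was counted on some computed cases of the class; for further cases it may hold less often.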